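`COC[C:8]1([C:4](=O)[N:1]=[N+:2]=[N-:9])CC1`

Which of the bonds C8-N1, C8-C4 and N1-N2 have to be made, and which broken, in `COC[C:8]1([C:4](=O)[N:1]=[N+:2]=[N-:9])CC1>>COC[C:8]1([N:1]=[C:4]=O)CC1.[N:2]#[N:9]`?

The step drawn here, read from left to right, is a Curtius rearrangement.

What sits at the reacting atoms in the reactant? C8 is a member of a three-membered ring whose other two members are methylene groups. Beyond those two ring bonds, C8 bears a methoxymethyl group and the carbonyl carbon C4. C4 carries a double-bonded oxygen and is singly bonded to N1. N1 is the inner end of a chain of three nitrogen atoms, N1, N2 and N9, drawn with a positive formal charge on N2 and a negative formal charge on N9. The molecule as a whole is an acyl azide.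

Which bonds change? C8-N1 forms, the one new bond between atoms that were apart. C8-C4 breaks, and N1-N2, a double bond as drawn, breaks as well. C4-N1 rises to a double bond. N2-N9 is drawn double in the reactant and rises to a triple bond.

What is new in the products? The group on C8 is now an isocyanate, in which C4 bears only N1 and its oxygen, while C8 keeps its ring and its methoxymethyl group. N2 and N9 leave as dinitrogen, a separate molecule.

On geometries from B3LYP-D3(BJ)/def2-SVP throughout: electronic energies in the gas phase, with barriers from the reactant at its lowest located minimum.

Between B3LYP/def2-SVP and B3LYP-D3(BJ)/def2-SVP this step's barrier moves by -0.7 kcal/mol: from 41.9 kcal/mol to 41.2 kcal/mol. Among the 203 steps of its class computed alike the median move is +0.3 kcal/mol; between -0.2 kcal/mol and +0.6 kcal/mol lie eight of ten: this step lies under the lower end of that span. The class's median move, +0.3 kcal/mol, is small: what counts on a next step of this class computed alike is the allowance: the barrier at B3LYP/def2-SVP with the median added came within 0.5 kcal/mol of the barrier at B3LYP-D3(BJ)/def2-SVP in eight of ten or more of these steps. For this step the sum did not come within the allowance: 42.2 kcal/mol, 1.0 kcal/mol from its barrier at B3LYP-D3(BJ)/def2-SVP. With the geometries unchanged, a better level, ωB97M-V/def2-TZVP, gives this step a barrier of 32.3 kcal/mol.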